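`C[C:7](=O)[O:3]/[CH:1]=[C:9](/Br)[C:4](C)=[O:5]>>C[C:7](=O)[O:5]/[C:4](C)=[C:9](/Br)[CH:1]=[O:3]`

`C[C:7](=O)[O:3]/[CH:1]=[C:9](/CC#N)[C:4](C)=[O:5]>>C[C:7](=O)[O:5]/[C:4](C)=[C:9](/CC#N)[CH:1]=[O:3]`

The two reactions drawn here belong to one class: read from left to right, each is a 1,5-shift of an acyl group between the two oxygens of an enol ester of a 1,3-dicarbonyl compound.

The two structures differ at one position: the bromo member carries a bromine atom on C9, and the cyanomethyl member carries there a methylene group joined to a cyano group. Each reactant is an enol acetate. C1 bears one hydrogen and the oxygen O3, O3 is bonded to C7, the carbonyl carbon of the acetyl group, and C1 is doubly bonded to C9. C9 is also joined to C4, the carbonyl carbon of a methyl ketone whose oxygen is O5. In both members the bond O5-C7 forms and the bond O3-C7 breaks, and the acetyl group passes from O3 to O5. In the same step C1-O3 rises to a double bond, O5-C4 drops to a single bond, C4-C9 rises to a double bond and C9-C1 drops to a single bond. The varied group stands on C9, an atom that forms and breaks no bond of its own, bonded to C1 and C4 on both sides of the arrow. Each product is an enol acetate with its acetyl group on O5, a methyl group on C4, and an aldehyde at C1.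

Two barriers that lie 1.0 kcal/mol or less apart count as too close to call; for either member a barrier is the height above the reactant at its lowest located minimum; each structure is optimised at B3LYP-D3(BJ)/def2-SVP, and the harmonic frequencies are computed on it at the same level; the level and the medium stay the same throughout: B3LYP-D3(BJ)/def2-SVP, in the gas phase; the free energies are for 298.15 K, each molecule taken as an ideal gas at 1 atm.

In electronic energy one finds a barrier of 14.3 kcal/mol for the bromo member and of 18.0 kcal/mol for the cyanomethyl member; the bromo member's is the lower by 3.7 kcal/mol.

For the bromo member the barrier in free energy is 15.3 kcal/mol, for the cyanomethyl member it is 18.7 kcal/mol; the bromo member's is the lower by 3.4 kcal/mol.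

From electronic energy to free energy the bromo member's barrier moves by +1.0 kcal/mol and the cyanomethyl member's by +0.7 kcal/mol: the gap (the cyanomethyl member's barrier less the bromo member's) goes from +3.7 kcal/mol to +3.4 kcal/mol and so moves by 0.3 kcal/mol.

With 311 pairs of 235 reactions of this class counted, the median size of a barrier's move is 0.6 kcal/mol, that of a gap's move 0.4 kcal/mol; 0.7 kcal/mol or less is the move of eight gaps in ten; where the gap is called in electronic energy, in 175 pairs, the order holds in free energy in 148, turns in none and is too close to call in 27; the class's count takes in this pair too.

Turning to a further pair of the class, the gap in free energy is estimated as the gap in electronic energy, plus or minus 0.7 kcal/mol in eight cases of ten; the barriers themselves move somewhat further: 0.6 kcal/mol in the median against 0.4 kcal/mol, less than twice as far; none of these numbers says how accurate the harmonic treatment is.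

This pair's own move of the gap, 0.3 kcal/mol, lies within the 0.7 kcal/mol that covers eight cases of ten; the order of the two holds, with the bromo member the lower in electronic energy as in free energy.

How often such an estimate holds was counted on some computed cases of the class; for further cases it may hold less often.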